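`CC[C:9](C)=[N+:3]=[N-:7].CC(C)[C:1]#[C:6]C`

The case opens with the groups on the reacting atoms. The diazo carbon C9 carries a methyl group and an ethyl group and is bonded to N3, which in turn is bonded to the terminal nitrogen N7. In the alkyne, C1 carries an isopropyl group and C6 a methyl group. Neither C1 nor C6 bears a hydrogen, and C9 bears none either. The reaction as drawn is `CC[C:9](C)=[N+:3]=[N-:7].CC(C)[C:1]#[C:6]C>>CC[C@:9]1(C)[N:3]=[N:7][C:6](C)=[C:1]1C(C)C`.

As drawn, from left to right, this step is a 1,3-dipolar cycloaddition of a diazo compound to an alkyne.

Two bonds form in the drawing, C9-C1 and N7-C6. The alkyne has two different ends, so the drawing commits to one pairing: the diazo carbon goes to the isopropyl-bearing C1, and the terminal nitrogen goes to the methyl-bearing C6. The drawn product is a ring of five atoms, made up of C9, N3, N7, C6 and C1. C9-N3 drops to a single bond. C1-C6 is drawn as a triple bond on the left and as a double bond on the right. C9 ends up as a ring carbon that keeps its methyl and ethyl groups, and it is drawn as a stereocentre.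

The drawing fixes which atoms end up bonded. Energies and positions along the path are for the calculation to supply. Throughout, the setting, unless another is named: electronic energy, B3LYP-D3(BJ)/def2-SVP, the gas phase, with a barrier measured from the complex of the two partners. Here bond orders are Wiberg bond orders in the IAO basis. The path has a single stage.

Take the two pairs of atoms that are to bond, C9 with C1 and N7 with C6. 1% into the stretch of the path in which the bonds change, the electronic energy at B3LYP-D3(BJ)/def2-SVP in the gas phase stands at 11.0 kcal/mol above the complex of the two partners; C9-C1 is 2.66 Å long (bond order 0.06), N7-C6 is 2.62 Å long (0.05).

Where does the transition state lie? The transition state comes at 32% of the stretch of the path in which the bonds change. Judged by how far the bond changes have come at the transition state, 25% on average (under 40% early, over 60% late), the transition state is early; the per cent of the stretch says where it lies on the way, which is another measure.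

How high does the path reach at that saddle point? The calculation arrives at a barrier that comes to 17.7 kcal/mol in electronic energy above the complex of the two partners at B3LYP-D3(BJ)/def2-SVP in the gas phase. Beside it stands a barrier that comes to 19.3 kcal/mol in electronic energy above the complex of the two partners at ωB97M-V/def2-TZVP//B3LYP-D3(BJ)/def2-SVP in the gas phase.

Beyond the saddle point, attention returns to the pairs C9-C1 and N7-C6. 49% into the stretch of the path in which the bonds change, the electronic energy at B3LYP-D3(BJ)/def2-SVP in the gas phase stands at 12.7 kcal/mol above the complex of the two partners; C9-C1 is 2.09 Å long (bond order 0.52), N7-C6 is 2.12 Å long (0.47).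

At 49% of that stretch the path is not yet at its end: the energy there lies 61.3 kcal/mol above the minimum at the product end of the path. The step as a whole has a -48.6 kcal/mol reaction energy in electronic energy between the minima at the two ends of the path at B3LYP-D3(BJ)/def2-SVP in the gas phase.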